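Question: for the rearrangement `[H]/N=[C:3]1/C[C@@H:7]1[CH2:4][C:8](C)=O>>[H]/N=[C:3](/C[CH:7]=[CH2:4])[C:8](C)=O`, what would a reader of the structures alone foresee for the barrier, for the two partial bonds to the acetyl carbon and for the look of the transition state, and what does the calculation give?

The forecaster thought at once of an acyl shift joined to the opening of a three-membered ring. The forecaster pictured the acetyl group going over from one carbon to the other in a single motion, and it reasoned that the electrons of the opening ring bond would feed the new alkene. The forecaster argued that a shift around four centres should be costly, since overlap in so small a loop would be poor and the migrating carbon would have to be partly bonded to two carbons at once. Against that, the forecaster reasoned that the opening ring should give back energy before the top is reached, and it thought that the imine and the ketone could spread out whatever charge might build up. The barrier was therefore expected to be one that the molecule could overcome. The forecaster judged the step to be energy-releasing, and it reasoned that this would pull the transition state toward the reactant side. The forecaster assumed that the geometric demands of the four-membered loop would pull the other way, so the guess was a central transition state. Both partial bonds to the acetyl carbon were expected to be stretched, and the breaking one was expected to be the shorter of the two.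

Now the structures themselves. The reactant is `[H]/N=[C:3]1/C[C@@H:7]1[CH2:4][C:8](C)=O`. In it C3, the imine carbon, belongs to a three-membered ring together with C7. C7 carries the methylene carbon C4, and C4 carries the acetyl carbon C8. The product is `[H]/N=[C:3](/C[CH:7]=[CH2:4])[C:8](C)=O`, an open chain. Between the two pictures C8-C4 breaks, C3-C7 breaks, and C8-C3 forms. C7-C4 rises to a double bond. The four reacting atoms C3, C7, C4 and C8 make up a ring of four atoms at the saddle point.

On geometry, the calculation gives lengths of 1.66 Å for C8-C4 and 1.88 Å for C3-C7 and 1.79 Å for C8-C3 at the transition state. For the two breaking bonds, C3-C7 at the transition state, 1.88 Å, is longer than C8-C4, 1.66 Å.

A word on terms comes next: by bond order is meant the Wiberg bond order in the IAO basis, by charge the IAO charge, at B3LYP-D3(BJ)/def2-SVP on the data set's geometries. The calculation gives C8-C4 with a bond order of 0.75 at the transition state, C3-C7 with a bond order of 0.35 and C8-C3 with a bond order of 0.60. The bond of the new alkene appears as C7-C4 with a bond order of 1.14. On how far each breaking bond has come: C8-C4 has made 23% of its change in bond order, and C3-C7 has made 64% of its change in bond order. For the forming bond, C8-C3 has made 63% of its change in bond order. Set against the other breaking bond, at the transition state, C8-C4 is less advanced than C3-C7. Set against the forming bond, at the transition state, C8-C4 is less advanced than C8-C3. As an average, the three forming and breaking bonds have made 50% of their change in bond order on average at the transition state. The charges found are C8 with a charge of 0.31 e and C4 with a charge of -0.32 e.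

The energies need a convention: the level is B3LYP-D3/TZVP in the gas phase and the energies are given in electronic energy, unless something else is named; a barrier is counted from the reactant as the data set optimised it on its own. The energies are the RGD1 data set's own, at B3LYP-D3/TZVP; the set assigned the saddle point to this reaction with a trained classifier and reports no path followed from it at a DFT level; bond orders and charges are ours, at B3LYP-D3(BJ)/def2-SVP on the data set's geometries. The data set lists this step in the opposite direction: the side told here as the reactant is the one that it lists as the product, and the barrier told here is counted from the data set's own energies of the saddle point and of that side. For the forward step the calculation gives a barrier of 62.8 kcal/mol in electronic energy at B3LYP-D3/TZVP in the gas phase (above the reactant as the data set optimised it on its own). Between the two sides it gives a reaction energy in electronic energy at B3LYP-D3/TZVP in the gas phase (between the molecules of the two sides, each as the data set optimised it on its own) that comes to -16.2 kcal/mol. For the way back it gives a reverse barrier of 79.0 kcal/mol in electronic energy at B3LYP-D3/TZVP in the gas phase (above the product as the data set optimised it on its own).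

The verdicts come item by item. On the barrier: the blind forecast of 38.0 kcal/mol for the barrier in electronic energy at B3LYP-D3/TZVP in the gas phase (above the reactant as the data set optimised it on its own) lies 24.8 kcal/mol under the calculated value. On the breaking bond to the acetyl carbon: the blind forecast of 2.05 Å for C8-C4 at the transition state is 0.39 Å longer than the calculated value. On the forming bond to the acetyl carbon: the forecast of 2.15 Å for C8-C3 is 0.36 Å longer than the calculated value. On the position of the saddle point: the blind forecast that the transition state would be central holds: the transition state is central.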